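Step as drawn: `CC(C)[C:8]([C-:4](S(C)(=O)=O)[N+:7](C)=[CH2:3])=[O:1]>>CC(C)[C:8]1=[C:4](S(C)(=O)=O)[N:7](C)[CH2:3][O:1]1`. As drawn, from left to right, this step is a ring closure of an acyl azomethine ylide to a 4-oxazoline. C4 carries the formal minus charge, and three groups sit on it: the methylsulfonyl group, attached through sulfur; the acyl carbon C8; and N7. N7 carries the formal plus charge and a methyl group, and it is double-bonded to C3, a methylene end. C8 bears an isopropyl group and is double-bonded to O1, the carbonyl oxygen. The two atoms that meet are C3 and O1, joined in the open molecule through the chain C3, N7, C4, C8. C3-O1 is the new bond, and it closes the ring. N7-C3 drops to a single bond. C8-O1 drops to a single bond. C4-C8 rises to a double bond. The drawn product has a five-membered ring holding one oxygen and one nitrogen, and it carries no formal charges: N7 is neutral, with three single bonds. All barriers rest on electronic energies from B3LYP-D3(BJ)/def2-SVP; every structure stays as optimised in the gas phase; a solvent model changes the energy alone; a barrier is counted from the reactant at its lowest located minimum. For this step a barrier of 4.1 kcal/mol in a conductor-like polarizable continuum model of acetonitrile stands beside one of 3.7 kcal/mol in the SMD (solvation model based on density) continuum model of acetonitrile: a change of -0.4 kcal/mol. Looking at all 43 counted steps of this class, the median of the shifts is -0.5 kcal/mol, and -0.7 kcal/mol to -0.4 kcal/mol is the span of eight in ten; this step is one of the counted; it lies at the upper edge of that span. With a further step of the class in view, to get the barrier in the SMD model of acetonitrile, take 0.5 kcal/mol off the one in the conductor-like model of acetonitrile, plus or minus 0.2 kcal/mol, the farthest that the span runs from its median; the margin tells how well the one model's barrier can stand in for the other's, nothing on either model's accuracy. Taking this step as the case, 4.1 kcal/mol less 0.5 kcal/mol is 3.6 kcal/mol, while the SMD model of acetonitrile gives 3.7 kcal/mol, and that leaves 0.1 kcal/mol, inside the margin; had nothing been taken off, 0.4 kcal/mol would lie between the two.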